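Bonds to make and break in `C[c:7]1nc[cH:4][n:8][n:2]1.Cl[C:5]#[CH:3]>>C[c:7]1nc[cH:4][cH:3][c:5]1Cl.[N:8]#[N:2]`: C7-C5 and C4-C3 form, C7-N2 and N8-C4 break. As drawn, from left to right, this step is a Diels-Alder reaction of a triazine or pyridazine with an alkyne in which dinitrogen leaves in the same kinetic step. From the saddle point the path followed at this level leads down to the aromatic ring and dinitrogen and passes the bicyclic adduct's geometry without stopping at a minimum. The triazine is a six-membered ring of three nitrogen atoms and three carbon atoms. C7 and C4 are its reacting atoms, with N2 and N8 as the neighbouring pair between them on one side of the ring. On the other side lie the third nitrogen, bonded to C7, and an unlabelled ring carbon with its hydrogen, bonded to C4. C7 bears the methyl group and C4 bears a hydrogen. The alkyne is a two-carbon chain with a triple bond between C5 and C3: C5 bears the chlorine and C3 bears a hydrogen. New in the product is a pyridine ring, six-membered with one nitrogen atom, which holds the C7-C5 and C4-C3 bonds; there C7 bears the methyl group, C5 the chlorine, and C3 and C4 a hydrogen each. The other product is dinitrogen, N8 triple-bonded to N2. The two barriers are taken from the separated molecules; one level serves throughout, B3LYP-D3(BJ)/def2-SVP in the gas phase, for geometries and harmonic frequencies too; in this class two molecules meet at the saddle point. To the electronic barrier is added the change in zero-point energy, the energy that a molecule's vibrations keep even at absolute zero. The electronic barrier of this step, 21.1 kcal/mol, becomes 21.9 kcal/mol with zero-point energy: the correction amounts to +0.8 kcal/mol. In the 296 steps counted for this class the median correction is +0.8 kcal/mol, four in five from +0.5 kcal/mol to +1.1 kcal/mol; this step's correction lies inside that range. The electronic barrier of a further step, raised by 0.8 kcal/mol, estimates the barrier with zero-point energy; the margin, 0.3 kcal/mol, was enough for at least four in five counted steps. Checked on this step itself: 21.9 kcal/mol from the rule, 21.9 kcal/mol from the calculation, a distance of 0.0 kcal/mol, inside the margin.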